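Start with what the drawing alone can vouch for: `C1[C@@H]2O[C@](C1)(c1c(cc(C)c(OC[CH:4]=[CH2:8])[c:7]1)C[C@H]2C)C>>c12[c:7]3c(OC[CH:4][CH2:8]3)c(C)cc1C[C@H]([C@@H]1CC[C@]2(O1)C)C`. C7 is the aryl radical carbon. One ring neighbour of C7 carries the oxygen of the allyloxy group; the other carries a quaternary carbon with a methyl group and a ring oxygen. C4 and C8 are the alkene carbons of the allyl group, and C8 is its terminal methylene. What must change? C8-C7 forms, and C8-C4 drops to a single bond. In the product the radical sits on C4. The reaction is a six-membered ring closure by an aryl radical onto an allyl group.

What could be claimed from the structures alone? The forecaster reasoned that an aryl radical would be very reactive and would add easily to the alkene. It expected the short tether to exact some energy for bringing C8 up to the orbital on C7. Freezing the rotations of the allyl chain should cost further free energy. The transition state should be early, so the forming C8-C7 bond should be long there.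

Each of those claims needs a number. What does the saddle point look like? The computed structure has C8-C7 of length 2.31 Å in the transition state and a C8-C4 distance of 1.35 Å at the saddle. The forecast of 2.31 Å for C8-C7 proved right to the printed digit. The two outer structures complete the set with a C8-C4 length of 1.32 Å in the path's first minimum, a C8-C7 distance of 1.52 Å in the path's last minimum and a C8-C4 distance of 1.49 Å at the end of the path.

How high is the climb? First the terms: the measure is gas-phase free energy (298 K and 1 atm, low modes treated after Grimme), from the path's first minimum. The origin of energies and coordinates is OrbMol v2, a neural network potential. The step faces a barrier of 9.3 kcal/mol. The blind guess of 9.0 kcal/mol for the barrier lay 0.3 kcal/mol too low. And what of the product side? The calculation assigns the step a reaction energy of -29.2 kcal/mol from the first minimum to the last. The path started from a single starting conformer. The potential stands in for ωB97M-V with def2-TZVPD.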